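The diene `[CH2:5]=[CH:7][C:3](=[CH2:2])Br` carries bromine on C3, and its two methylene ends are C2 and C5. The aldehyde of the benzyl member is `[O:8]=[CH:1]CCc1ccccc1`, and that of the oxazol-2-yl member is `[O:8]=[CH:1]Cc1ncco1`; in each, the carbonyl consists of C1 and O8. The whole reaction, drawn for the benzyl member, is `Br[C:3]([CH:7]=[CH2:5])=[CH2:2].c1ccc(CC[CH:1]=[O:8])cc1>>Br[C:3]1=[CH:7][CH2:5][C@@H:1](CCc2ccccc2)[O:8][CH2:2]1`. Two bonds form, C5-C1 and C2-O8, and a ring of six atoms closes. C1-O8, C2-C3 and C5-C7 drop to single bonds, and C7-C3 rises to a double bond.

The change sits on C1, an atom that gains a bond. In the benzyl member, C1 bears a two-carbon chain ending in a phenyl ring. In the oxazol-2-yl member, C1 bears one methylene, and that methylene carries the oxazol-2-yl ring. The atom next to C1 in the group is a methylene carbon in both members, and the two rings stand beyond it.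

What should this change do? The forecaster reasoned that the chain of the benzyl member would act as a plain alkyl group. It reasoned that the oxazol-2-yl ring would pull electrons by induction through the single methylene. That pull should lower the acceptor orbital of the carbonyl and ease the forming of the C5-C1 bond. The forecaster expected the oxazol-2-yl member to have the lower barrier, and it guessed the size of the gap.

Unless something else is named, barriers are counted from the separated molecules and given in electronic energy, in the gas phase, at ωB97M-V/def2-TZVP//B3LYP-D3(BJ)/def2-SVP. The blind forecast that the oxazol-2-yl member would have the lower barrier holds: the barrier in electronic energy above the separated molecules at ωB97M-V/def2-TZVP//B3LYP-D3(BJ)/def2-SVP in the gas phase for the oxazol-2-yl member, 24.7 kcal/mol, is lower than that for the benzyl member, 28.2 kcal/mol. As to the size of the difference, the blind forecast of 1.5 kcal/mol for the gap by which the oxazol-2-yl member would lie below the other, both barriers taken in electronic energy above the separated molecules at ωB97M-V/def2-TZVP//B3LYP-D3(BJ)/def2-SVP in the gas phase, came out 2.0 kcal/mol too small, which counts as a hit.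

Seen from one member to the other, the barrier in electronic energy above the separated molecules at ωB97M-V/def2-TZVP//B3LYP-D3(BJ)/def2-SVP in the gas phase of the oxazol-2-yl member lies 3.5 kcal/mol below that of the benzyl member.

What do the two transition states look like? Both are endo, with the reacting atoms in a ring of six atoms. The bond to ask about is C5-C1, on the carbon that bears the changed group, and then C2-O8. By bond order is meant the Wiberg bond order in the IAO basis, by charge the IAO charge, at B3LYP-D3(BJ)/def2-SVP. The two members are about the same in the mean share of their change in bond order that the two forming bonds have made, the charge on C5, the charge on C2, the charge on C1 and the charge on O8, all at the transition state. As for the place of the saddle point on the path, the transition state is central in both members.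

How evenly do C5-C1 and C2-O8 change? The synchronicity at the transition state of the oxazol-2-yl member, 0.86, is smaller than that at the transition state of the benzyl member, 0.95.

Where does the step end? The benzyl member arrives at `BrC1=CC[C@@H](CCc2ccccc2)OC1`, and the oxazol-2-yl member at `BrC1=CC[C@H](Cc2ncco2)OC1`. For the energy of that step, the reaction energy in electronic energy between the separate, relaxed molecules of the two sides at ωB97M-V/def2-TZVP//B3LYP-D3(BJ)/def2-SVP in the gas phase for the benzyl member, -29.7 kcal/mol, and that for the oxazol-2-yl member, -29.4 kcal/mol, are about the same.

A final look goes back to the barriers. The barrier in electronic energy above the separated molecules at B3LYP-D3(BJ)/def2-SVP in the gas phase for the oxazol-2-yl member, 18.1 kcal/mol, is lower than that for the benzyl member, 22.2 kcal/mol.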